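`O=[C:7]=[C:4](Cl)Cl.COC(=O)OC[C:3]#[CH:6]`

C4 carries two chlorine atoms and is joined by a double bond to C7, and C7 carries the oxygen of the ketene through another double bond. In the other partner, C3 and C6 are the two ends of a triple bond. C6 is the terminal carbon and carries one hydrogen; C3 carries a methylene group, and the oxygen on that methylene belongs to a methyl carbonate group. The reaction as drawn is `O=[C:7]=[C:4](Cl)Cl.COC(=O)OC[C:3]#[CH:6]>>COC(=O)OC[C:3]1=[CH:6][C:4](Cl)(Cl)[C:7]1=O`. Two bonds form, C4-C6 and C7-C3, and the product holds a four-membered ring. C4-C7 drops to a single bond, and C3-C6, triple in the alkyne, is drawn double in the product. So the two chlorine atoms end on the ring carbon bonded to C6, and the carbon with the methylene group is bonded to the carbonyl carbon. The step drawn here, read from left to right, is a [2+2] cycloaddition of a ketene with an alkyne to a cyclobutenone.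

One saddle point lies between the two ends of this path, and its height can be quoted as several numbers. How high is it, from which starting point is it counted, and what becomes of the number when the level of theory changes? In what comes, energies are given in electronic energy at ωB97M-V/def2-TZVP//B3LYP-D3(BJ)/def2-SVP in the gas phase and a barrier is counted from the separated molecules, unless something else is named. On that footing the step has a 19.3 kcal/mol barrier above the separated molecules, in electronic energy at ωB97M-V/def2-TZVP//B3LYP-D3(BJ)/def2-SVP in the gas phase.

The separated molecules are one zero. The other is the complex of the two partners, the minimum at the reactant end of the path. Counted from there, the saddle point stands at a 25.1 kcal/mol barrier above the complex of the two partners, in electronic energy at ωB97M-V/def2-TZVP//B3LYP-D3(BJ)/def2-SVP in the gas phase. How far apart do the two zeros lie? The method used for the geometries has a 12.9 kcal/mol barrier above the separated molecules, in electronic energy at B3LYP-D3(BJ)/def2-SVP in the gas phase. Counted from the complex of the two partners the barrier in electronic energy at B3LYP-D3(BJ)/def2-SVP in the gas phase is 9.2 kcal/mol higher than counted from the separated molecules. One caution: in a basis of this size each partner borrows the other's basis functions once the two are close, which lowers the complex and the transition state by a few kcal/mol against the separated molecules (basis-set superposition).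

Now the level of theory. The structures stay as they are, and only the energy evaluated on them changes from one method to the next. What does each method give? In the calculation, keeping the structures of the saddle point and of the minima on both sides as B3LYP-D3(BJ)/def2-SVP gave them, the barrier in electronic energy above the separated molecules in the gas phase is 12.9 kcal/mol at B3LYP-D3(BJ)/def2-SVP, 11.1 kcal/mol at B3LYP-D3(BJ)/6-31G(d), 17.6 kcal/mol at M06-2X/6-311+G(d,p), 19.5 kcal/mol at M06-2X/def2-TZVP and 19.3 kcal/mol at ωB97M-V/def2-TZVP. Each of these can also be set against the method that supplied the geometries. Taken one at a time, with B3LYP-D3(BJ)/def2-SVP as the reference, B3LYP-D3(BJ)/6-31G(d)//B3LYP-D3(BJ)/def2-SVP gives a barrier, counted from the separated molecules, that is 1.8 kcal/mol lower, in electronic energy in the gas phase. Next, with B3LYP-D3(BJ)/def2-SVP as the reference, M06-2X/6-311+G(d,p)//B3LYP-D3(BJ)/def2-SVP gives a barrier, counted from the separated molecules, that is 4.7 kcal/mol higher, in electronic energy in the gas phase. Then, with B3LYP-D3(BJ)/def2-SVP as the reference, M06-2X/def2-TZVP//B3LYP-D3(BJ)/def2-SVP gives a barrier, counted from the separated molecules, that is 6.6 kcal/mol higher, in electronic energy in the gas phase.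

Where does the step lead? The step has a -50.5 kcal/mol reaction energy between the minima at the two ends of the path, in electronic energy at ωB97M-V/def2-TZVP//B3LYP-D3(BJ)/def2-SVP in the gas phase. The geometry method has a -49.2 kcal/mol reaction energy between the minima at the two ends of the path, in electronic energy at B3LYP-D3(BJ)/def2-SVP in the gas phase.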